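The reacting atoms of `CNC[C:7](=O)[O:6][CH3:2]` lie in the methyl ester end of the molecule: C7 is the carbonyl carbon, O6 the ester oxygen and C2 the methyl carbon on O6, and the group next to C7 is a methylene carbon that carries a methylamino group. The reaction as drawn is `CNC[C:7](=O)[O:6][CH3:2]>>CNC[CH:7]=O.[O:6]=[CH2:2]`. The steps of one class all share one pattern of changing bonds between the same elements; in this step a carbon-hydrogen bond forms, a carbon-hydrogen bond breaks, a carbon-oxygen bond breaks and a carbon-oxygen single bond becomes a double bond; the members are steps that start from one molecule, taken from two public data sets and computed anew. Membership goes by the changing bonds and by which of them share an atom, not by what else the molecule bears; the largest member has 9 non-hydrogen atoms.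

At C7 the reactant has three substituents: the carbonyl oxygen, O6 and the methylene carbon. C7 bears no hydrogen there. O6 has two neighbours, C7 and C2. C2 bears three hydrogens, H2 among them, and O6 is its only other neighbour. The nitrogen is bonded to the methylene carbon, to a methyl group and to one hydrogen, and it carries no label. Every species in the reaction is drawn neutral. C7-H2 forms. C2-H2 breaks, and C7-O6 breaks. O6-C2 rises to a double bond. At the saddle point the reacting atoms C7, O6, C2 and H2 form a ring of four atoms. The step yields two molecules: C7 now bears the former H2 as the aldehyde carbon of `CNCC=O`, and C2, doubly bonded to O6 and bearing two hydrogens, is the carbon of formaldehyde, `C=O`.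

One level throughout, B3LYP-D3(BJ)/def2-SVP, geometries and harmonic frequencies included; 298.15 K, an ideal gas at 1 atm; in this class one molecule passes through the saddle point; each barrier is taken from the minimum at the reactant end of the path. Three terms lead from the electronic barrier to the free energy of activation: zero-point energy, thermal enthalpy, and minus the temperature times the entropy, each as a change. This step has an electronic barrier of 78.1 kcal/mol; in free energy it stands at 74.5 kcal/mol: a correction of -3.6 kcal/mol. In the 63 steps counted for this class the median correction is -4.1 kcal/mol, four in five from -5.7 kcal/mol to -2.8 kcal/mol; this step's correction lies inside that range. The rule to carry over: electronic barrier less 4.1 kcal/mol gives the barrier in free energy, within 1.6 kcal/mol for at least four in five counted steps. Here: 74.0 kcal/mol with the median correction, 74.5 kcal/mol by the calculation: 0.5 kcal/mol apart, inside the margin.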